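On seeing `C[CH:8](C)[CH3:10].[H]/[N:3]=[CH:2]/[CH:5]=[CH2:11]>>C[C:8](C)=[CH2:10].[CH3:11]/[CH:5]=[CH:2]\[NH2:3]` the forecaster thought of a double hydrogen transfer in a single cyclic event. Partner A is `C[CH:8](C)[CH3:10]`, which bears H10, C8, H8 and C10, and partner B is `[H]/[N:3]=[CH:2]/[CH:5]=[CH2:11]`, which bears C2, N3, C5 and C11. The drawing of partner A shows C8 bearing two methyl groups, H8 and C10, and C10 bearing H10. The drawing of partner B shows the chain N3, C2, C5, C11, with double bonds at C2-N3 and C11-C5. H10 must leave C10 for C11, and H8 must leave C8 for N3, so two bonds break and two bonds form. C8-C10 rises to a double bond and C2-C5 rises to a double bond, while C2-N3 and C11-C5 each drop to a single bond. The reacting atoms form a ring of eight atoms at the transition state.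

The forecaster reasoned that H8 on tertiary C8 has the weaker bond, so C8-H8 should be stretched further at the transition state. The primary C10-H10 should lag slightly. The forecaster argued that the two methyl groups on C8 should stabilize the developing alkene character. Both breaking bonds were expected to stretch by a like share, the tertiary one slightly more. A transfer of two hydrogens from an unactivated alkane to a neutral azadiene should be intrinsically costly. Both bonds to hydrogen would have to be substantially broken in the same geometry, and the gain from bond formation would arrive only partway. The forecaster expected no particular relief from polar effects, since it judged both partners neutral and nonpolar, a mistake for partner B, which is neutral but has a polar imine group. In the forecaster's view the step should lie close to thermoneutral. The forecaster concluded that such a step, with its synchronous look, should have a central transition state.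

Now the calculation. What follows is electronic energy at ωB97M-V/def2-TZVP on geometries from B3LYP-D3(BJ)/def2-SVP in the gas phase wherever nothing else is named, with each barrier counted from the complex of the two partners. The course of the step comes first: the path runs in one stage. The climb from the isolated partners appears as a barrier in electronic energy above the separated molecules at B3LYP-D3(BJ)/def2-SVP in the gas phase that comes to 57.1 kcal/mol. The climb that matters here comes out as a barrier in electronic energy above the complex of the two partners at ωB97M-V/def2-TZVP//B3LYP-D3(BJ)/def2-SVP in the gas phase that comes to 71.9 kcal/mol. The blind forecast of 45.0 kcal/mol for the barrier in electronic energy above the complex of the two partners at ωB97M-V/def2-TZVP//B3LYP-D3(BJ)/def2-SVP in the gas phase lies 26.9 kcal/mol under the calculated value. Reshaping the two partners has its price: the electronic distortion energy of partner A at B3LYP-D3(BJ)/def2-SVP in the gas phase, 54.3 kcal/mol, is larger than that of partner B, 27.8 kcal/mol. The distorted partners then meet with an electronic interaction energy of -25.1 kcal/mol between the two distorted partners at the transition state at B3LYP-D3(BJ)/def2-SVP in the gas phase.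

Geometry is the next question. The optimised path opens with C10-H10 measuring 1.10 Å at the reactant end of the path and has C10-H10 measuring 1.50 Å at the transition state. The forecast of 1.38 Å for C10-H10 is 0.12 Å shorter than the calculated value. The second breaking bond shows C8-H8 measuring 1.10 Å at the reactant end of the path and C8-H8 measuring 1.30 Å at the transition state. The forecast of 1.43 Å for C8-H8 is 0.13 Å longer than the calculated value. The guess that C8-H8 would be stretched further, with C10-H10 lagging, does not hold. On the receiving side, the saddle point has H10-C11 measuring 1.26 Å against H10-C11 measuring 1.11 Å at the product end of the path. At the nitrogen end, the corresponding pair is N3-H8 measuring 1.44 Å at the transition state and N3-H8 measuring 1.02 Å at the product end of the path.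

Bond orders give the electronic view of the same structure. By bond order is meant the Wiberg bond order in the IAO basis, by charge the IAO charge, at B3LYP-D3(BJ)/def2-SVP. For the bonds to hydrogen, the bond order of C10-H10 at the transition state, 0.34, is smaller than that of C8-H8, 0.51, and the bond order of H10-C11 at the transition state, 0.60, is larger than that of N3-H8, 0.37. The skeleton of partner A has a C8-C10 bond order of 1.26 at the transition state. The chain of partner B has a C2-N3 bond order of 1.51, a C2-C5 bond order of 1.43 and a C11-C5 bond order of 1.26.

Progress can be read hydrogen by hydrogen. Around H10, C10-H10 has covered 65% of the way to its product bond order, and H10-C11 has covered 63% of the way to its product bond order. At the transition state, C10-H10 and H10-C11 are about equally far along. Around H8, C8-H8 has covered 45% of the way to its product bond order at the transition state, and N3-H8 has covered 40% of the way to its product bond order. At the transition state, C8-H8 and N3-H8 are about equally far along. Across the two hydrogens, the four forming and breaking bonds have made 53% of their change in bond order on average at the transition state, and the calculation assigns a synchronicity of 0.87 at the transition state. That leaves the position of the saddle point along the path. The blind forecast that the transition state would be central holds: the transition state is central.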